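`C[C@@H:8]1[CH:2]=[C:9](c2cccnc2)[O:5]1>>C/[CH:8]=[CH:2]/[C:9](c1cccnc1)=[O:5]`

`C[Si](C)(C)C[C:9]1=[CH:2][C@H:8](C)[O:5]1>>C[Si](C)(C)C[C:9](/[CH:2]=[CH:8]/C)=[O:5]`

Taken from left to right as drawn, the one reaction is a four-electron ring opening of a 2H-oxete and so is the other.

One group separates the two structures: the 3-pyridyl member carries a 3-pyridyl group at the position where the (trimethylsilyl)methyl member carries a (trimethylsilyl)methyl group. On the left-hand side of each reaction stands a four-membered ring of one oxygen and three carbons. Its atoms are, in ring order, O5, C8, C2 and C9, with a double bond between C2 and C9. On the right-hand side of each reaction stands an open-chain ketone. In both members O5-C8 breaks, and the ring is gone with it. O5-C9 rises to a double bond, C2-C8 rises to a double bond, and C9-C2 drops to a single bond. The changed group sits on C9 on both sides, an atom whose bonds change: C9 is a ring carbon of the double bond on the left-hand side and the carbonyl carbon on the right-hand side. In the 3-pyridyl member, C9 is bonded directly to a carbon of the pyridine ring, and the ring nitrogen stands two bonds from that carbon. In the (trimethylsilyl)methyl member, C9 is bonded to a methylene carbon, which carries the silicon atom with its three methyl groups.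

Only the medium changes; the reaction energies stay electronic and at B3LYP-D3(BJ)/def2-SVP; the structures of reactants and products were optimised once, in the gas phase, and both media use them; reaction energies are ranked with their signs, the more negative being the lower, and not ranked at 1.0 kcal/mol or less apart; both reaction energies are defined alike: the difference between the reactant and the product, each at its lowest located minimum, with the left-hand side subtracted. The 3-pyridyl member's reaction energy in the gas phase amounts to -26.5 kcal/mol, the (trimethylsilyl)methyl member's to -28.2 kcal/mol; the (trimethylsilyl)methyl member's reaction energy is the lower of the two, by 1.7 kcal/mol. The 3-pyridyl member has a reaction energy of -27.8 kcal/mol in a conductor-like polarizable continuum model of acetonitrile, the (trimethylsilyl)methyl member one of -30.3 kcal/mol: the (trimethylsilyl)methyl member is lower in reaction energy by 2.5 kcal/mol. The difference, the (trimethylsilyl)methyl member's reaction energy less the 3-pyridyl member's, is what a formal exchange would cost or give: the (trimethylsilyl)methyl member's reaction forwards together with the 3-pyridyl member's backwards. The shifts from the gas phase to the conductor-like model of acetonitrile are -1.3 kcal/mol (the 3-pyridyl member) and -2.1 kcal/mol (the (trimethylsilyl)methyl member): the difference goes from -1.7 kcal/mol to -2.5 kcal/mol, a change of 0.8 kcal/mol. The count for this class covers 368 pairs built from 264 reactions: by size, reaction energies shift by 1.0 kcal/mol in the median and differences change by 0.6 kcal/mol; eight in ten differences change by no more than 1.1 kcal/mol; a lower member can be named in the gas phase in 303 pairs: in the conductor-like model of acetonitrile the same member is lower in 289, the other in none, and the call is too close in 14; this pair was itself counted. On a further pair from this class, the difference in the conductor-like model of acetonitrile can be put equal to the one in the gas phase, a rule that is off by 1.1 kcal/mol or less eight times out of ten; the ranking is kept in 289 of 303 ranked pairs; the 0.6 kcal/mol of a difference compares with 1.0 kcal/mol for a reaction energy on its own: larger, though not double; what is measured is the change of medium, not the error of the continuum model. This pair's own difference changes by 0.8 kcal/mol between the two settings, within the rule's 1.1 kcal/mol; the (trimethylsilyl)methyl member stays the lower member, in the gas phase and in the conductor-like model of acetonitrile.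

How often such an estimate holds was counted on some computed cases of the class; for further cases it may hold less often.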